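`C=C/[CH:1]=[CH:6]\[CH:2]=[CH:3]/[CH2:4]c1ccccn1>>C=C[CH2:1]/[CH:6]=[CH:2]\[CH:3]=[CH:4]\c1ccccn1`

`C=C/[CH:1]=[CH:6]\[CH:2]=[CH:3]/[CH2:4]C(F)(F)F>>C=C[CH2:1]/[CH:6]=[CH:2]\[CH:3]=[CH:4]\C(F)(F)F`

The two reactions drawn here belong to one class: read from left to right, each is a [1,5]-sigmatropic hydrogen shift.

What stays the same in both reactions is the open chain of seven carbons and the path of one hydrogen along it. Each starting molecule is a triene. A vinyl group stands on C1, C1 is double-bonded to C6, C6 is singly bonded to C2, C2 is double-bonded to C3, and C3 is singly bonded to C4, the one saturated carbon of the chain. C4 carries two hydrogens, and one of them is H4. In both reactions H4-C4 breaks and H4-C1 forms. C6-C1 drops to a single bond, and so does C3-C2. C2-C6 rises to a double bond, and so does C4-C3. The one group that is changed sits directly on C4, the atom whose bond to H4 breaks. In the 2-pyridyl member it is a six-membered ring with one nitrogen, attached through the carbon next to that nitrogen. In the trifluoromethyl member it is a carbon bearing three fluorines. The products are again open-chain trienes: C1 is now a methylene carbon between the vinyl group and C6, and the conjugated diene from C6 to C4 has the group on its end carbon, C4, which keeps one hydrogen.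

The kind of energy and the level stay the same throughout: electronic energy, at B3LYP-D3(BJ)/def2-SVP; the geometries come from the gas phase for both media; two barriers that lie 1.0 kcal/mol or less apart count as too close to call; for either member a barrier is the height above the reactant at its lowest located minimum.

The 2-pyridyl member comes to a barrier of 36.6 kcal/mol in the gas phase, the trifluoromethyl member to one of 40.3 kcal/mol, a gap of 3.7 kcal/mol with the 2-pyridyl member as the lower.

For the 2-pyridyl member the barrier in a conductor-like polarizable continuum model of acetonitrile is 36.9 kcal/mol, for the trifluoromethyl member it is 41.5 kcal/mol; between the two lies a gap of 4.6 kcal/mol, the 2-pyridyl member being the lower.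

Going from the gas phase to the conductor-like model of acetonitrile, the barrier of the 2-pyridyl member moves by +0.3 kcal/mol, that of the trifluoromethyl member by +1.2 kcal/mol; the gap between the two, counted as the trifluoromethyl member's barrier less the 2-pyridyl member's, changes from +3.7 kcal/mol to +4.6 kcal/mol, by 0.9 kcal/mol.

Taking the counted pairs of the class together, 146 pairs of 105 reactions, the same change of medium moves a barrier by 0.4 kcal/mol in the median and a pair's gap by 0.2 kcal/mol, sizes without sign; eight of ten gaps move by 0.6 kcal/mol or less; counted over the 58 pairs whose gap is called in the gas phase: the same order in the conductor-like model of acetonitrile in 53, the other order in none, too close to call in 5; this pair is one of those counted.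

For a further pair of this class, the estimate of the gap in the conductor-like model of acetonitrile is the gap in the gas phase, to within 0.6 kcal/mol in eight cases of ten; a single barrier is another matter: its median move, 0.4 kcal/mol, is at least twice the gap's, 0.2 kcal/mol; these numbers are on the change of medium alone, not on how true the continuum model is.

For this pair the gap's move is 0.9 kcal/mol: beyond the 0.6 kcal/mol that covers eight cases of ten; the order of the two holds, with the 2-pyridyl member the lower in the gas phase as in the conductor-like model of acetonitrile.

How often such an estimate holds was counted on some computed cases of the class; for further cases it may hold less often.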